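`C/[CH:9]=[CH:4]/[CH:3]=[CH:8]/C#N.FC(F)(F)[CH:2]=[O:7]>>C[C@H:9]1[CH:4]=[CH:3][C@@H:8](C#N)[O:7][C@@H:2]1C(F)(F)F`

`C/[CH:9]=[CH:4]/[CH:3]=[CH:8]/Cl.FC(F)(F)[CH:2]=[O:7]>>C[C@H:9]1[CH:4]=[CH:3][C@@H:8](Cl)[O:7][C@@H:2]1C(F)(F)F`

As drawn, from left to right, either reaction is a hetero-Diels-Alder reaction of a diene with a heterodienophile.

In both the cyano member and the chloro member the heterodienophile is the same molecule, trifluoroacetaldehyde: its carbon C2 carries a trifluoromethyl group and a hydrogen and is double-bonded to O7. The diene has the same frame in both, a chain of C9, C4, C3 and C8 with double bonds between C9 and C4 and between C3 and C8, and a methyl group on C9. The same two new bonds form in both reactions: C9-C2 joins one end of the diene to the carbonyl carbon, and C8-O7 joins the other end to the oxygen. As drawn, C2-O7, C9-C4 and C3-C8 each drop to a single bond, and C4-C3 rises to a double bond. The one group that differs stands on C8: a cyano group in the cyano member, a chlorine atom in the chloro member. C8 is a reacting atom, so the changed group sits directly on an atom that gains a bond. Each product is a six-membered ring of C9, C4, C3, C8, O7 and C2, and its one ring double bond lies between C4 and C3.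

The energies at both levels rest on the geometries optimised at B3LYP-D3(BJ)/def2-SVP; a barrier means, for both members, the height above the separated molecules; all barriers here are electronic energies in the gas phase; no lower barrier is named where the two lie within 1.0 kcal/mol. Each member's transition state is the exo one; the endo paths are not compared here. At B3LYP-D3(BJ)/def2-SVP the calculation gives 17.9 kcal/mol for the cyano member and 12.8 kcal/mol for the chloro member; between the two lies a gap of 5.1 kcal/mol, the chloro member being the lower. At ωB97M-V/def2-TZVP the barrier is 24.6 kcal/mol for the cyano member and 19.6 kcal/mol for the chloro member; the gap is 5.0 kcal/mol, and the lower barrier is the chloro member's. Between B3LYP-D3(BJ)/def2-SVP and ωB97M-V/def2-TZVP the two barriers move by +6.7 kcal/mol (the cyano member) and +6.8 kcal/mol (the chloro member); the gap between the two, counted as the chloro member's barrier less the cyano member's, changes from -5.1 kcal/mol to -5.0 kcal/mol, by 0.1 kcal/mol. Over 509 counted pairs, made of 516 reactions of this class, the median size of a barrier's move is 5.1 kcal/mol, that of a gap's move 0.5 kcal/mol; 0.9 kcal/mol or less is the move of eight gaps in ten; the order that is called at B3LYP-D3(BJ)/def2-SVP, in 357 pairs, stands at ωB97M-V/def2-TZVP in 331, is turned round in 1 and is too close to call in 25; this pair is one of those counted. As for a further pair of this class, the gap at B3LYP-D3(BJ)/def2-SVP carries over to ωB97M-V/def2-TZVP as it is, within 0.9 kcal/mol in eight cases of ten; a single barrier is another matter: its median move, 5.1 kcal/mol, is at least twice the gap's, 0.5 kcal/mol; how true either level is lies outside these numbers. Worked on this pair: a move of 0.1 kcal/mol, within the allowance of 0.9 kcal/mol; the pair's order holds: the chloro member has the lower barrier at B3LYP-D3(BJ)/def2-SVP and at ωB97M-V/def2-TZVP.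

How often such an estimate holds was counted on some computed cases of the class; for further cases it may hold less often.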